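`[BH3-:3][NH3+:7].COC[C:4](c1ccc(F)cc1)=[O:9]>>[BH2:3][NH2:7].COC[C@@H:4](c1ccc(F)cc1)[OH:9]`

`[BH3-:3][NH3+:7].COC[C:4](c1ccc(Cl)cc1)=[O:9]>>[BH2:3][NH2:7].COC[C@@H:4](c1ccc(Cl)cc1)[OH:9]`

One class holds both reactions shown: taken from left to right as drawn, either one is a transfer of two hydrogens from an amine borane to a carbonyl group.

A single change separates the 4-fluorophenyl member from the 4-chlorophenyl member: the aryl group on C4 bears fluorine in the former and chlorine in the latter, at the ring carbon para to the bond to C4. On the left-hand side of each reaction stand two molecules: the amine borane, with H3 on B3 and H7 on N7, and a ketone whose carbonyl carbon C4 is double-bonded to O9 and carries the aryl group and a methoxymethyl group. On the right-hand side stand the aminoborane, which has lost H3 from B3 and H7 from N7, and a secondary alcohol in which C4 carries the former H3 and O9 carries the former H7. In both reactions two bonds form, H7-O9 and H3-C4, and two break, H7-N7 and B3-H3, and C4-O9 drops to a single bond. The aryl ring is bonded directly to C4 on each side, an atom whose bonds change. The halogen itself stands on a ring carbon that is neither such an atom nor next to one, on each side alike.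

Which member has the lower, that is the more negative, reaction energy is said only for differences above 1.0 kcal/mol; the four reaction energies are electronic energies, computed for the gas phase; one definition serves both members: right-hand side less left-hand side, taken between the separate, relaxed molecules of the two sides; structures are not part of the comparison: reactants and products are those optimised at B3LYP-D3(BJ)/def2-SVP for both levels.

At B3LYP-D3(BJ)/def2-SVP the 4-fluorophenyl member shows a reaction energy of -17.6 kcal/mol, the 4-chlorophenyl member one of -19.5 kcal/mol: a difference of 1.9 kcal/mol, and the 4-chlorophenyl member lies lower.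

The 4-fluorophenyl member's reaction energy at ωB97M-V/def2-TZVP amounts to -20.8 kcal/mol, the 4-chlorophenyl member's to -22.4 kcal/mol; the two differ by 1.6 kcal/mol, with the 4-chlorophenyl member the lower.

The 4-chlorophenyl member's reaction energy less the 4-fluorophenyl member's equals the energy of an exchange on paper, in which the 4-chlorophenyl member's reaction runs forwards and the 4-fluorophenyl member's backwards.

Putting ωB97M-V/def2-TZVP in place of B3LYP-D3(BJ)/def2-SVP shifts the 4-fluorophenyl member's reaction energy by -3.2 kcal/mol and the 4-chlorophenyl member's by -2.9 kcal/mol; the difference reads -1.9 kcal/mol at B3LYP-D3(BJ)/def2-SVP and -1.6 kcal/mol at ωB97M-V/def2-TZVP and so changes by 0.3 kcal/mol.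

Within the class (271 counted pairs from 249 reactions), 0.5 kcal/mol is the median size of a difference's change, 1.7 kcal/mol that of a reaction energy's shift; in eight pairs out of ten the change is 1.3 kcal/mol or less; a lower member is named at B3LYP-D3(BJ)/def2-SVP in 198 pairs; at ωB97M-V/def2-TZVP that member stays lower in 183, gives way in none, and the call is too close in 15; this pair was itself counted.

If the pair is a new one of this class, carry the difference at B3LYP-D3(BJ)/def2-SVP over unchanged; eight times out of ten the difference at ωB97M-V/def2-TZVP lies within 1.3 kcal/mol of that; the lower member stays the lower in 183 of 198 pairs that can be ranked; single reaction energies are shifted at least twice as much, 1.7 kcal/mol against 0.5 kcal/mol in the median; whether either level is right in itself, these counts do not say.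

The rule, applied to this pair, misses by 0.3 kcal/mol, within the 1.3 kcal/mol allowed; the 4-chlorophenyl member stays the lower member, at B3LYP-D3(BJ)/def2-SVP and at ωB97M-V/def2-TZVP.

How often such an estimate holds was counted on some computed cases of the class; for further cases it may hold less often.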